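`C/[CH:6]=[CH:2]/[CH:4]=[CH:1]/C.CC[C:9](C)=[S:8]`

Which bonds does this step make and lose, and what stands at the atoms that react?

The ring of atoms in which the bonds change runs C6, C2, C4, C1, S8, C9 and back to C6, in the reaction `C/[CH:6]=[CH:2]/[CH:4]=[CH:1]/C.CC[C:9](C)=[S:8]>>CC[C@:9]1(C)[C@@H:6](C)[CH:2]=[CH:4][C@@H:1](C)[S:8]1`.

The step drawn here, read from left to right, is a hetero-Diels-Alder reaction of a diene with a thiocarbonyl compound.

The diene `C/[CH:6]=[CH:2]/[CH:4]=[CH:1]/C` is an open chain of six carbons with two double bonds, C6-C2 and C4-C1, joined through C2-C4 and both drawn trans. A methyl group stands on each of the two carbons C6 and C1. The thiocarbonyl compound `CC[C:9](C)=[S:8]` has one carbon-sulfur double bond, C9-S8, and its carbon C9 bears a methyl and an ethyl group. The product `CC[C@@:9]1(C)[S:8][C@H:1](C)[CH:4]=[CH:2][C@@H:6]1C` is one molecule: a six-membered ring of five carbons and one sulfur, with one carbon-carbon double bond. Two bonds are new on the product side: C6-C9 forms between a diene end and the thiocarbonyl carbon, and C1-S8 forms between the other diene end and the sulfur. C9-S8 drops to a single bond. C6-C2 and C4-C1 each drop to a single bond, and C2-C4 rises to a double bond. C6, C1 and C9 are stereocentres of the product, each with the configuration written in its structure. Counted by the ethyl group on C9, the transition state is exo.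

Energies, geometries and harmonic frequencies alike come from B3LYP-D3(BJ)/def2-SVP, gas phase; in this class two molecules become one; the two reaction energies told here are taken between the separate, relaxed molecules of the two sides, as the product side's energy less the reactant side's; free energies are for ideal gases at 298.15 K, each species at 1 atm; the entropy term of a correction is minus that temperature times the change of entropy, so a loss of entropy gives it a plus sign. The correction of this step is +19.7 kcal/mol: its reaction energy is -33.0 kcal/mol in electronic energy and -13.3 kcal/mol in free energy. +16.5 kcal/mol is the entropy term by itself: two freely moving molecules have become one, which trades translation and rotation for vibration; the remaining +3.2 kcal/mol of the correction comes from zero-point energy and thermal enthalpy. Over all 30,148 computed steps in which two molecules become one, whatever their class, none larger than 28 non-hydrogen atoms, the median correction is +18.1 kcal/mol, four in five from +16.0 kcal/mol to +19.8 kcal/mol; where no class is known, the rule by the count of molecules serves: add 18.1 kcal/mol to the electronic reaction energy and keep a margin of 2.1 kcal/mol. That margin comes from the classes counted, most of them cycloadditions, and does not hold for every class: many steps that join two molecules add only about 15 kcal/mol. Counting this class alone, 160 steps give a median correction of +17.9 kcal/mol, four in five between +16.9 kcal/mol and +18.9 kcal/mol; the step told here stands over that range. On a further step of the class the estimate of the reaction energy in free energy is its electronic reaction energy plus 17.9 kcal/mol, with a margin of 1.0 kcal/mol, and at least four in five of the counted corrections lie that near the median; it is the correction's spread that the margin measures: how accurate the reaction energy is at this level is another matter. Worked on this step, the rule by the count of molecules gives -14.9 kcal/mol; the calculation has -13.3 kcal/mol; the two lie 1.6 kcal/mol apart, inside the count's margin of 2.1 kcal/mol. By the class's median, -33.0 kcal/mol plus 17.9 kcal/mol, the estimate for this step is -15.1 kcal/mol: a gap of 1.8 kcal/mol to the computed -13.3 kcal/mol, outside the class's margin of 1.0 kcal/mol; the nearer estimate is the one by the count of molecules.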